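In `COC(=O)C[C:8](C)([CH3:3])[O:6][C:4](SC)=[S:1]>>COC(=O)C[C:8](C)=[CH2:3].CS[C:4](=[O:6])[SH:1]`, H3-S1 has to form, and H3-C3 and C8-O6 have to break. What has to happen around those three bonds? C3-C8 rises to a double bond, O6-C4 rises to a double bond, and C4-S1 drops to a single bond. The drawing deserves a careful look. C8 carries four groups: a methyl group, the methyl group C3 that holds H3, a methylene joined to the ester group, and O6. O6 links C8 to C4, and C4 carries S1 and a methylthio group. The right side has two separate molecules: the alkene `[CH2:3]=[C:8](C)CC(=O)OC` and `CS[C:4](=[O:6])[SH:1]`, in which the former H3 is bonded to S1.

The step drawn here, read from left to right, is a Chugaev elimination.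

Where were the structures found? The saddle point and the minima on both sides were optimised at B3LYP-D3(BJ)/def2-SVP. At the saddle point the reacting atoms form a ring of six atoms: H3, S1, C4, O6, C8 and C3. Every other level in this account is a single point on those same geometries.

Two questions stay open. How high is the barrier of this step? And how far does that number differ from one level to the next, with the structures left untouched?

A convention has to come before any number: unless the sentence names something else, read every energy as electronic energy at B3LYP-D3(BJ)/def2-SVP in the gas phase and every barrier as measured from the reactant at its lowest located minimum. The calculation gives a 25.4 kcal/mol barrier in electronic energy above the reactant at its lowest located minimum at B3LYP-D3(BJ)/def2-SVP in the gas phase. What separates the two sides as molecules on their own? The answer here is a reaction energy that comes to 14.8 kcal/mol in electronic energy between the separate, relaxed molecules of the two sides at B3LYP-D3(BJ)/def2-SVP in the gas phase.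

That is one number from one level, and a sceptic asks the same saddle point again. Take PBE0-D3(BJ)/def2-TZVP. Its single point returns a 28.7 kcal/mol barrier in electronic energy above the reactant at its lowest located minimum at PBE0-D3(BJ)/def2-TZVP//B3LYP-D3(BJ)/def2-SVP in the gas phase. For the two sides there is a reaction energy that comes to 12.2 kcal/mol in electronic energy between the separate, relaxed molecules of the two sides at PBE0-D3(BJ)/def2-TZVP//B3LYP-D3(BJ)/def2-SVP in the gas phase. How large is the shift? With B3LYP-D3(BJ)/def2-SVP as the reference, PBE0-D3(BJ)/def2-TZVP//B3LYP-D3(BJ)/def2-SVP gives a barrier, counted from the reactant at its lowest located minimum, that is 3.3 kcal/mol higher, in electronic energy in the gas phase.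

Now M06-2X/def2-TZVP, on the same saddle point and the same minima. This single point returns a 34.7 kcal/mol barrier in electronic energy above the reactant at its lowest located minimum at M06-2X/def2-TZVP//B3LYP-D3(BJ)/def2-SVP in the gas phase. Its counterpart for the separate molecules is a reaction energy that comes to 12.4 kcal/mol in electronic energy between the separate, relaxed molecules of the two sides at M06-2X/def2-TZVP//B3LYP-D3(BJ)/def2-SVP in the gas phase. What stands between this barrier and the starting one? With B3LYP-D3(BJ)/def2-SVP as the reference, M06-2X/def2-TZVP//B3LYP-D3(BJ)/def2-SVP gives a barrier, counted from the reactant at its lowest located minimum, that is 9.3 kcal/mol higher, in electronic energy in the gas phase.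

Two levels remain, and their names share a stem: ωB97X-D/def2-TZVP and ωB97M-V/def2-TZVP. A shared stem settles nothing, and each has to be asked on its own. The former brings a 31.8 kcal/mol barrier in electronic energy above the reactant at its lowest located minimum at ωB97X-D/def2-TZVP//B3LYP-D3(BJ)/def2-SVP in the gas phase. Beside it stands a reaction energy that comes to 9.5 kcal/mol in electronic energy between the separate, relaxed molecules of the two sides at ωB97X-D/def2-TZVP//B3LYP-D3(BJ)/def2-SVP in the gas phase. And the shift? With B3LYP-D3(BJ)/def2-SVP as the reference, ωB97X-D/def2-TZVP//B3LYP-D3(BJ)/def2-SVP gives a barrier, counted from the reactant at its lowest located minimum, that is 6.4 kcal/mol higher, in electronic energy in the gas phase.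

The latter brings a 33.0 kcal/mol barrier in electronic energy above the reactant at its lowest located minimum at ωB97M-V/def2-TZVP//B3LYP-D3(BJ)/def2-SVP in the gas phase. Beside it stands a reaction energy that comes to 11.7 kcal/mol in electronic energy between the separate, relaxed molecules of the two sides at ωB97M-V/def2-TZVP//B3LYP-D3(BJ)/def2-SVP in the gas phase. One shift is still to be asked for. With B3LYP-D3(BJ)/def2-SVP as the reference, ωB97M-V/def2-TZVP//B3LYP-D3(BJ)/def2-SVP gives a barrier, counted from the reactant at its lowest located minimum, that is 7.6 kcal/mol higher, in electronic energy in the gas phase.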